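In `F[C:7]F.O=C1CCC[CH:5]=[C:9]1Cl>>O=C1CCC[C@@H:5]2[C:7](F)(F)[C@:9]12Cl`, the reacting carbon C9 carries a chlorine atom and stands directly next to the ketone carbonyl carbon, the reacting carbon C5 carries one hydrogen atom, and the reacting carbon C7 carries two fluorine atoms. As drawn, from left to right, this step is an addition of a singlet carbene to an alkene (cyclopropanation). The carbene partner, `F[C:7]F`, is difluorocarbene, with C7 drawn as a neutral carbon that has two bonds. The alkene partner, `O=C1CCC[CH:5]=[C:9]1Cl`, is a chlorinated cyclohexenone, built on a six-membered ring of carbon atoms. Its alkene is the C5-C9 double bond, and the ketone carbonyl is the one other multiple bond in the molecule. The product side holds a single molecule, `O=C1CCC[C@@H:5]2[C:7](F)(F)[C@:9]12Cl`, a bicyclic ketone in which a three-membered ring shares one edge with a six-membered ring. Two bonds form, C7-C5 and C7-C9, and both start from the carbene carbon. C5-C9 drops to a single bond and becomes the edge shared by the two rings. C7 is drawn with four bonds in the product. Nothing breaks off, and the product contains every atom of both reactants. C5 and C9 are drawn as stereocentres in the product, each with a defined configuration. The level is B3LYP-D3(BJ)/def2-SVP in the gas phase, for geometries and harmonic frequencies too; for both reaction energies the reactant side's energy is taken off the product side's: a difference between the separate, relaxed molecules of the two sides; in this class two molecules become one. A correction of +3.9 kcal/mol leads from this step's reaction energy of -46.6 kcal/mol in electronic energy to -42.7 kcal/mol with zero-point energy. Zero-point energy is what vibrations hold even at absolute zero; two molecules end as one, so free motion has turned into further vibrations, and the product side holds more zero-point energy. Taking every class together, over 22,029 computed steps in which two molecules become one, none larger than 28 non-hydrogen atoms, the middle one of the corrections is +4.5 kcal/mol; four in five stay between +3.4 kcal/mol and +5.6 kcal/mol; for a step whose class is not counted, that gives: electronic reaction energy plus 4.5 kcal/mol, margin 1.1 kcal/mol. That count is mostly of cycloadditions, though, and a whole class of any kind can lie outside its margin. Counting this class alone, 134 steps give a median correction of +4.0 kcal/mol, four in five between +3.6 kcal/mol and +4.3 kcal/mol; this step lies inside that range. For a further step of the class: add 4.0 kcal/mol to its electronic reaction energy to obtain the one with zero-point energy; margin 0.4 kcal/mol, as far as that range reaches from the median; neither margin says how accurate a reaction energy is at this level: each measures the spread of the correction. Here the rule by the count of molecules yields -42.1 kcal/mol and the calculation -42.7 kcal/mol: a gap of 0.6 kcal/mol, inside that rule's margin of 1.1 kcal/mol. The class's rule, worked likewise: -46.6 kcal/mol plus 4.0 kcal/mol gives -42.6 kcal/mol, 0.1 kcal/mol from the computed -42.7 kcal/mol, inside the class's margin of 0.4 kcal/mol; the nearer estimate is the class's.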